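The bonds that have to be made and broken are named by the reaction as drawn, `c1cc(C/[C:7](=[O+:8]/[O-:6])[CH2:3]c2ccoc2)co1>>c1cc(C/[C:7]([O:8][OH:6])=[CH:3]/c2ccoc2)co1`: H3-O6 is made and H3-C3 is broken. As drawn, from left to right, this step is a 1,4-shift of a hydrogen from the syn alkyl group of a carbonyl oxide to its end oxygen. In the reactant, C7 is the carbonyl carbon of the carbonyl oxide, joined by a double bond to O8. O8 carries a formal positive charge, and the end oxygen O6, bonded to O8, carries a formal negative charge. C7 also bears two methylene groups, and each methylene carbon holds a five-membered furan ring, attached through a ring carbon beta to the ring oxygen. C3 is one of these two methylene carbons, and H3 is one of its two hydrogens. The reacting atoms form the chain H3, C3, C7, O8, O6. The product is an uncharged alkenyl hydroperoxide, in which O6 is a hydroxyl oxygen bonded to the former H3 and to O8. C3-C7 rises to a double bond, and C7-O8 drops to a single bond. C3 now bears one hydrogen and its furan ring. C7 bears O8, C3 and the second methylene group. The level is B3LYP-D3(BJ)/def2-SVP throughout, and the kind of energy is electronic; every barrier is taken from the reactant at its lowest located minimum; the geometries are those optimised in the gas phase, and a solvent model enters by single-point energies on them. In the gas phase this step's barrier is 19.6 kcal/mol; in a conductor-like polarizable continuum model of toluene it is 20.9 kcal/mol; that makes a shift of +1.3 kcal/mol. Looking at all 62 counted steps of this class, a median shift of +1.0 kcal/mol is found, and a span of +0.5 kcal/mol to +1.6 kcal/mol for eight of ten; this step is one of the counted; it lies within that span. For a further step that belongs to this class, add 1.0 kcal/mol to its barrier in the gas phase to estimate the one in the conductor-like model of toluene, the margin being 0.6 kcal/mol, the span's greatest distance from the median; the margin is on the shift alone, not on how true the continuum model is; with 0.6 kcal/mol of margin on 1.0 kcal/mol, eight cases of ten share the sign of the shift, while its size runs from +0.5 kcal/mol to +1.6 kcal/mol. This step's barrier by the rule is 19.6 kcal/mol plus 1.0 kcal/mol, which is 20.6 kcal/mol, and the calculation in the conductor-like model of toluene has 20.9 kcal/mol, and that leaves 0.3 kcal/mol, inside the margin; had nothing been added, 1.3 kcal/mol would lie between the two.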